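`C/[C:3]([CH3:4])=[CH:8]/[CH:9]=[N:7]/C(F)(F)F`

A trifluoromethyl group on N7 and the methyl group of C4 stand at the two ends of the reacting chain in `C/[C:3]([CH3:4])=[CH:8]/[CH:9]=[N:7]/C(F)(F)F>>C[C:3](=[CH2:4])/[CH:8]=[CH:9]\[NH:7]C(F)(F)F`. The step drawn here, read from left to right, is a [1,5] sigmatropic shift of hydrogen from a methyl group, cis to the imine carbon and facing the lone pair of nitrogen, to the nitrogen of a 1-azadiene, giving a dienamine. The reactant, `CC(C)=C/C=N/C(F)(F)F`, is an open-chain imine whose C9-N7 double bond is joined through C8-C9 to the C3-C8 double bond. C4 is one of two methyl carbons on C3, and N7 bears no hydrogen on this side. The product, `[CH2:4]=[C:3](C)/[CH:8]=[CH:9]\[NH:7]C(F)(F)F`, is an isomer of the reactant, again one neutral open-chain molecule: a secondary amine whose nitrogen, N7, stands on a diene. The new bond on the product side is H4-N7, and the bond that is gone is H4-C4. Along the chain between them, C4-C3 rises to a double bond, C3-C8 drops to a single bond, C8-C9 rises to a double bond and C9-N7 drops to a single bond. C4 becomes a methylene end of the diene, with two hydrogens left on it, and N7 now bears the former H4 beside the trifluoromethyl group. The C8-C9 double bond is drawn cis, with C3 and N7 on one side of it. A reaction energy here is the product side's energy less the reactant side's, taken between the reactant and the product, each at its lowest located minimum; in this class one molecule becomes another; everything here is at B3LYP-D3(BJ)/def2-SVP in the gas phase, the geometries and harmonic frequencies too; each species counts as an ideal gas at 1 atm, 298.15 K. This step's reaction energy is 4.7 kcal/mol in electronic energy and 5.3 kcal/mol in free energy: a correction of +0.6 kcal/mol. By itself the entropy term is +0.3 kcal/mol: no molecule is gained or lost, so little free motion is traded for vibration or back; the rest of the correction, +0.3 kcal/mol, is zero-point energy and thermal enthalpy. Leaving the class aside and counting all 14,077 computed steps in which one molecule becomes another, none larger than 26 non-hydrogen atoms, the corrections have their median at 0.0 kcal/mol; -1.7 kcal/mol to +2.8 kcal/mol holds four in five; without a class to go by, the estimate is the electronic reaction energy itself, give or take 2.8 kcal/mol. +1.2 kcal/mol is the median correction of 71 counted steps of this one class; four in five of them lie from +0.7 kcal/mol to +2.0 kcal/mol; this step lies under that range. The finer rule puts the reaction energy in free energy of a further step of the class at its electronic reaction energy plus 1.2 kcal/mol, margin 0.8 kcal/mol, that range's farthest reach from its median; a margin here is on the correction alone, not on the reaction energy's own accuracy. Here the rule by the count of molecules leaves 4.7 kcal/mol as it stands, and the calculation gives 5.3 kcal/mol: a gap of 0.6 kcal/mol, inside that rule's margin of 2.8 kcal/mol. With the class known, 4.7 kcal/mol plus 1.2 kcal/mol comes to 5.9 kcal/mol, which leaves 0.6 kcal/mol to the computed 5.3 kcal/mol, inside the class's margin of 0.8 kcal/mol; the two estimates are equally close; a step beyond the end of the class's range that lies nearer the median can still lie inside the class's margin, which is that range's longer side.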